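In `[CH2:8]=[S+:1][O-:7].C[C:6]#[C:5]c1ccc([N+](=O)[O-])cc1>>C[C:6]1=[C:5](c2ccc([N+](=O)[O-])cc2)[O:7][S:1][CH2:8]1`, the bonds to be made are C8-C6 and O7-C5, and what has to be given up is one link of the double bond C8-S1 and one link of the triple bond C6-C5. As drawn, from left to right, this step is a 1,3-dipolar cycloaddition of a sulfine (a thiocarbonyl oxide) to an alkyne.

The sulfine `[CH2:8]=[S+:1][O-:7]` is a chain of three heavy atoms, with C8 at one end, S1 in the middle and O7 at the other end. As drawn, S1 carries a formal plus charge and O7 a formal minus charge. C8 is a methylene end, with two hydrogens and no other group on it. S1 bears nothing beyond C8 and O7.

The alkyne `C[C:6]#[C:5]c1ccc([N+](=O)[O-])cc1` has two different ends. C6 carries a methyl group. C5 carries an aryl group, a benzene ring with a nitro group in the para position. Neither alkyne carbon bears a hydrogen.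

Now the pairing as drawn: the methylene end C8 goes to the methyl-bearing C6, and O7 goes to the aryl-bearing C5. C8-C6 and O7-C5 form in the same step. C8-S1 drops to a single bond. C6-C5 drops to a double bond. S1 and O7 stay joined, and that link is drawn single on both sides, while the two formal charges are gone from the product.

The product `C[C:6]1=[C:5](c2ccc([N+](=O)[O-])cc2)[O:7][S:1][CH2:8]1` is a ring of five atoms. Walking round it from C8, one meets C6, C5, O7 and S1, and then comes back to C8. C8 now sits between C6 and S1, still with its two hydrogens. C6 holds its methyl group and has C8 and C5 as ring neighbours. C5 holds the aryl group and has C6 and O7 as ring neighbours. S1 ends up neutral, bonded to C8 and O7. The nitro group is drawn the same on both sides of the arrow.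

At the saddle point the reacting atoms form a ring of five atoms: C8, C6, C5, O7 and S1.

How far a bond has come means the share that it has made of its change in Wiberg bond order between the path's two ends; energies are electronic, at B3LYP-D3(BJ)/def2-SVP, in the gas phase, counted from the complex of the two partners. 19.3 kcal/mol is the barrier, -53.7 kcal/mol the reaction energy. At the saddle point C8-C6 measures 2.05 Å (bond order 0.43) and O7-C5 measures 2.57 Å (bond order 0.17). At the saddle point the two forming bonds have come 29% of their way on the mean; its class, 405 steps computed alike, has a median of 30%, with eight of ten from 28% to 31%: this step lies at the lower edge of that span, within a point of its end. These steps split at their median reaction energy, -57.5 kcal/mol: the more downhill half has its saddle points at a median of 29%, the other half at 30%: within a point of each other: in this class the two halves do not part; this step is of the less downhill half. Its class beside two others computed alike, in the order of their median reaction energies; each gives that median and the median of how far the bonds have come at the saddle points: this step's class, 405 steps: -57.5 kcal/mol, 30%; a [2+2] cycloaddition of a ketene with an alkene to a cyclobutanone, 53 steps: -28.4 kcal/mol, 41%; a four-electron ring opening of a 1-azetine, 284 steps: -6.2 kcal/mol, 46%. In this step's class the bonds have come within 2 points of the class's median in eight of ten or more of the steps: so much to allow for on a next step of the class. The def2-SVP basis is too small for the bonds of oxidised sulfur. With the geometries unchanged, a better level, ωB97M-V/def2-TZVP, gives this step a barrier of 27.0 kcal/mol and a reaction energy of -45.2 kcal/mol. At ωB97M-V/def2-TZVP the median reaction energy for this step's class would be about -50 kcal/mol in place of -57.5 kcal/mol.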